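What can be read off the drawing before any number is asked for? In the reactant `N/[C:2](N[CH:9]=[O:3])=[CH:1]\O` the carbon C2 carries an amino group and a second nitrogen, and that nitrogen carries the formyl group made of C9 and O3. C2 is double-bonded to C1, and C1 carries a hydroxyl group. In the product `N[C:2]12N[C@@H:9]1[O:3][C@@H:1]2O` two rings share an edge. C2-C9 forms and closes a three-membered ring over the linking nitrogen. C1-O3 forms and closes a four-membered ring of C2, C9, O3 and C1. C2-C1 drops to a single bond, and C9-O3 drops to a single bond. The four reacting atoms make up a ring of four at the transition state.

What would one guess from this alone? The forecaster reasoned that a carbon-carbon double bond adding across a carbon-oxygen double bond in this way should be very uneven in its two new bonds. It reasoned that C2 and C9 hang on the same nitrogen and should therefore find each other readily, whereas C1 and O3 would have to swing through a wider arc. The forecaster expected the three-membered ring to close and only then the four-membered one, in two stages over a single transition state. The forecaster judged that the bicyclic product would be costly to build, so the transition state should be late and the barrier should stand above usual pericyclic values.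

Each of these claims needs a number, and the numbers need their conventions. On the terms used for the bonds, by bond order is meant the Wiberg bond order in the IAO basis, by charge the IAO charge. On the energies, energies are given in electronic energy at B3LYP-D3(BJ)/def2-SVP in the gas phase, unless something else is named, and a barrier is counted from the minimum at the reactant end of the path.

Where do the four atoms stand at the start of the stretch that matters, and what has been paid by then? According to the calculation, 1% into the stretch of the path in which the bonds change, the electronic energy at B3LYP-D3(BJ)/def2-SVP in the gas phase stands at 49.1 kcal/mol above the minimum at the reactant end of the path; C2-C9 is 2.09 Å long (bond order 0.11), C1-O3 is 2.53 Å long (0.04).

The next thing to know is the top of the path. The calculation places there an 85.9 kcal/mol barrier in electronic energy above the minimum at the reactant end of the path at B3LYP-D3(BJ)/def2-SVP in the gas phase. On the same geometries it gives an 83.0 kcal/mol barrier in electronic energy above the minimum at the reactant end of the path at ωB97M-V/def2-TZVP//B3LYP-D3(BJ)/def2-SVP in the gas phase. On the height, the blind forecast of 62.0 kcal/mol for the barrier in electronic energy above the minimum at the reactant end of the path at B3LYP-D3(BJ)/def2-SVP in the gas phase came out 23.9 kcal/mol too low.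

Where on the path is that top? By the calculation, the transition state lies at 53% of the stretch of the path in which the bonds change. On its position, the blind forecast that the transition state would be late does not hold: judged by how far the bond changes have come, the transition state is central.

Which of the two new bonds has come further there? By the computed bond orders, at the transition state, C1-O3 is less advanced than C2-C9. The same question can be put to the whole path, by asking where each bond passes its midpoint. For the carbon-carbon bond, C2-C9 reaches half of its change at 38% of the stretch of the path in which the bonds change. For the carbon-oxygen bond, C1-O3 reaches half of its change at 57% of that stretch. On the sequence, the blind forecast that C2-C9 would change before C1-O3 along the path holds: along the path C1-O3 lags behind C2-C9.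

What remains to be done beyond the top? The thing to look at is the distance still open between C1 and O3, beside the state of C2-C9. According to the calculation, 75% into the stretch of the path in which the bonds change, the electronic energy at B3LYP-D3(BJ)/def2-SVP in the gas phase stands at 79.5 kcal/mol above the minimum at the reactant end of the path; C2-C9 is 1.51 Å long (bond order 0.87), C1-O3 is 1.88 Å long (0.64).

One question is left: whether the gap between the two bonds amounts to separate phases of the path. On that, the blind forecast that the path would run in two stages does not hold: along the path the bonds change in one stage.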